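Look at what sits at the reacting atoms in this step: `CCC[C:1][N:6](C)C.C[SiH3:3]>>CCC[C@H:1]([N:6](C)C)[SiH2:3]C`. What does C1 carry? Two neighbours: a propyl chain and N6, the nitrogen of a dimethylamino group. And Si3? A methyl group and three hydrogens, one of them named H3. The step drawn here, read from left to right, is an insertion of a singlet carbene into the Si-H bond of a hydrosilane. What stands on each side? On the left you have two molecules, the carbene with its two-coordinate C1, and methylsilane. On the right you have one molecule, in which C1 bears four different substituents: the propyl chain, N6, Si3 and the former H3. The product is drawn with a defined configuration at that carbon. Which bonds are new? C1-Si3 forms and C1-H3 forms. Which bond is gone? Si3-H3 breaks, and H3 passes from silicon to carbon. On the product side, Si3 holds its methyl group, two hydrogens and C1. All energies are electronic energies in the gas phase; the geometries come from B3LYP-D3(BJ)/def2-SVP and stay the same at both levels; a reaction energy is the difference between the separate, relaxed molecules of the two sides. The reaction energy of this step is -54.1 kcal/mol at B3LYP-D3(BJ)/def2-SVP, -50.5 kcal/mol at B3LYP-D3(BJ)/def2-TZVP: the reaction energy shifts by +3.6 kcal/mol. Within the class, over 39 counted steps, the median shift is +4.1 kcal/mol and eight of ten fall between +3.0 kcal/mol and +4.9 kcal/mol; this step, one of those counted, lies inside that span. Given a further step of the class, the reaction energy at B3LYP-D3(BJ)/def2-TZVP is estimated as the one at B3LYP-D3(BJ)/def2-SVP plus 4.1 kcal/mol; the margin is 1.1 kcal/mol, as far as that span reaches from the median; it is the shift's spread that the margin measures: how near either level comes to the true value is another matter. This step by the rule: -54.1 kcal/mol plus 4.1 kcal/mol comes to -50.0 kcal/mol, where B3LYP-D3(BJ)/def2-TZVP gives -50.5 kcal/mol; 0.5 kcal/mol apart, inside the margin.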